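Shown the drawn step `[nH]1cnc2c1CC[N:8]([C@H]2c1c(nc[nH]1)C)Cc1nc2c(cccc2)[nH]1.[CH3:7][Cl:6]>>Cc1nc[nH]c1[C@H]1c2nc[nH]c2CC[N@@+:8]1(Cc1nc2ccccc2[nH]1)[CH3:7].[Cl-:6]`, the forecaster thought of N8 as a nucleophile that would attack C7 from the rear and expel chloride. The drawing shows a displacement of halide from an alkyl halide by a tertiary amine. Two bonds change in the drawing: N8-C7 forms and C7-Cl6 breaks.

The forecaster reasoned that the groups around N8 would raise the barrier above that of a simple trialkylamine. It argued that the azole rings would also withdraw some electron density. It expected the small methyl electrophile to keep that penalty moderate. The forecaster reasoned that a ring nitrogen-hydrogen group on the benzimidazole arm or the neighbouring imidazole might reach the departing chloride and lower the barrier. The forecaster judged that this contact would be imperfect, because the attack needs a nearly linear arrangement of N8, C7 and Cl6. The forecaster reasoned that joining two molecules would add a further free-energy cost to the electronic barrier.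

The forecaster expected the methyl group to flatten at the transition state. It expected C7-Cl6 to be stretched beyond its normal length. The forecaster reasoned that N8-C7 would be fairly advanced. It reasoned that the groups around N8 and partial stabilization of the chloride would keep that bond a little longer than in a simple amine.

The energies and structures were produced by a neural network potential named OrbMol v2. The zero is the isolated molecules, with gas-phase free energy (low modes after Grimme, at 298 K and 1 atm), except where stated. For this pair of reactants the calculation arrives at a 40.6 kcal/mol barrier. The blind guess of 31.0 kcal/mol for the barrier turned out 9.6 kcal/mol too low. The barrier rests on one initial conformer.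

What does the saddle point itself look like? GFN2-xTB gave both the charges and the Wiberg bond orders. The substrate has given up charge at the transition state, and the chloromethane has taken up charge at the transition state. On the chlorine side, the reactant chloromethane has a C7-Cl6 length of 1.79 Å at the path's reactant end, and the saddle point shows C7-Cl6 of length 2.32 Å in the transition structure. The forecast of 2.40 Å for C7-Cl6 came out 0.08 Å too long. The saddle point carries a C7-Cl6 bond order of 0.49, beside an N8-C7 bond order of 0.42. For the new bond, the product has N8-C7 of length 1.50 Å at the product end of the path. In the saddle point the same two atoms stand at an N8-C7 distance of 1.95 Å in the transition structure. The forecast of 1.97 Å for N8-C7 turned out 0.02 Å too long. The potential was built to copy ωB97M-V in def2-TZVPD.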